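The question set is to follow the step below from its reactant end to its product end, and to state where the transition state lies and how high it stands.

At the reactant end stand two separate molecules, a ring ester and an alkyne. The reaction as drawn is `CCOC(=O)[c:3]1[n:9][n:2][cH:4][n:6][n:5]1.[CH:8]#[CH:7]>>CCOC(=O)[C@@:3]12[N:9]=[N:2][C@@H:4]([N:6]=[N:5]1)[CH:7]=[CH:8]2`. As drawn, from left to right, this step is a Diels-Alder reaction of an azine with an alkyne.

The ester is a six-membered ring that carries an ethyl ester group. Going round that ring, the atoms run C3, N9, N2, C4, N6, N5 and back to C3. C3 carries the ester group and C4 carries a hydrogen. Each nitrogen has one carbon and one nitrogen as ring neighbours, and C3 and C4 stand opposite each other, with two nitrogens between them on either side. In the alkyne, C7 and C8 are joined by a triple bond, and each carries a hydrogen.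

The drawing says which bonds must change. C3-C8 forms and C4-C7 forms, so a new carbon bridge joins C3 to C4. C8-C7 becomes a double bond in that bridge. C3-N5, C3-N9, N2-C4 and N6-C4 each drop to a single bond, while N5-N6 and N9-N2 each rise to a double bond. In the product, C3 and C4 are joined through N9 and N2, through N5 and N6, and through C8 and C7. C3 keeps the ester group and C4 keeps its hydrogen.

Two matters are open: where on the path the transition state lies, and how high it stands. Bond orders and energies need a convention. By bond order is meant the Wiberg bond order in the IAO basis, by charge the IAO charge. What follows is electronic energy at B3LYP-D3(BJ)/def2-SVP in the gas phase, with each barrier counted from the complex of the two partners, wherever nothing else is named. The path has a single stage.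

The atoms to watch are C3 and C8 on one side, C4 and C7 on the other. In the calculation, at 24% of the stretch of the path in which the bonds change, the electronic energy at B3LYP-D3(BJ)/def2-SVP in the gas phase is 13.5 kcal/mol above the complex of the two partners, with C3-C8 at 2.38 Å (bond order 0.15), C4-C7 at 2.37 Å (0.15).

Where does the transition state lie? The transition state comes at 42% of the stretch of the path in which the bonds change. Early or late is judged here by the bond orders: on average the two forming bonds have come 30% of their way at the transition state (early under 40%, late over 60%), which makes it early; the place on the way, in per cent of the stretch, is a second measure.

How high is the barrier? It comes out as a 16.8 kcal/mol barrier in electronic energy above the complex of the two partners at B3LYP-D3(BJ)/def2-SVP in the gas phase. Beside it stands a 19.3 kcal/mol barrier in electronic energy above the complex of the two partners at ωB97M-V/def2-TZVP//B3LYP-D3(BJ)/def2-SVP in the gas phase.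

The pairs to read again are C3 with C8 and C4 with C7. Next on the path, at 77% of the stretch of the path in which the bonds change, the electronic energy at B3LYP-D3(BJ)/def2-SVP in the gas phase is 10.1 kcal/mol below the complex of the two partners, with C3-C8 at 1.81 Å (bond order 0.79), C4-C7 at 1.77 Å (0.82). From the point at 77% of that stretch the energy has 30.0 kcal/mol yet to fall to the minimum at the product end of the path. The calculation gives a reaction energy that comes to -40.1 kcal/mol in electronic energy between the minima at the two ends of the path at B3LYP-D3(BJ)/def2-SVP in the gas phase.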